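As drawn in `Clc1ccc(/[CH:6]=[S+:8]/[O-:9])cc1.CS[C:5]#[CH:3]>>CS[C:5]1=[CH:3][O:9][S:8][C@H:6]1c1ccc(Cl)cc1`, the carbon C6 of `[O-:9]/[S+:8]=[CH:6]/c1ccc(Cl)cc1` bears one hydrogen and a phenyl ring with a chlorine para to the point of attachment, and the neighbouring S8 bears the oxygen O9. In the partner `[CH:3]#[C:5]SC`, the alkyne carbon C5 bears a methylthio group through its sulfur, and C3 at the other end of the triple bond bears one hydrogen. The step drawn here, read from left to right, is a 1,3-dipolar cycloaddition of a sulfine (a thiocarbonyl oxide) to an alkyne.

The three-atom unit of the sulfine runs C6, S8, O9: C6 is double-bonded to S8, which carries a formal positive charge, and O9, single-bonded to S8, carries a formal negative charge. The alkyne supplies the two atoms C5 and C3. Two bonds form in this step. C6-C5 joins the carbon bearing the aryl group to the carbon bearing the methylthio group, and O9-C3 joins the oxygen to the terminal alkyne carbon, the one with the hydrogen. C6-S8 drops to a single bond, and C5-C3 drops to a double bond. The link between O9 and S8 is drawn single on both sides of the arrow. At the saddle point the reacting atoms form a ring of five atoms. What is new in the product `CS[C:5]1=[CH:3][O:9][S:8][C@H:6]1c1ccc(Cl)cc1` is a five-membered ring holding C6, S8, O9, C3 and C5, with oxygen and sulfur adjacent, no formal charges, and a stereocentre at C6, which now bears the aryl group, one hydrogen, S8 and C5.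

B3LYP-D3(BJ)/def2-SVP, gas phase, for energies, geometries and harmonic frequencies alike; in this class two molecules meet at the saddle point, and both barriers count from the separated molecules. Vibrations keep half a quantum each even at absolute zero: the zero-point energy; its change on the way to the saddle point goes into the barrier. In electronic energy 6.8 kcal/mol, with zero-point energy 7.9 kcal/mol: this reaction's correction comes to +1.1 kcal/mol. 615 reactions counted for the class: a median correction of +1.0 kcal/mol, four in five between +0.7 kcal/mol and +1.3 kcal/mol. For a further reaction of the class: its electronic barrier plus 1.0 kcal/mol, margin 0.3 kcal/mol: enough in at least four of five counted reactions. For this reaction the sum is 7.8 kcal/mol, the computed barrier 7.9 kcal/mol: a gap of 0.1 kcal/mol, inside the margin. A basis as small as def2-SVP describes oxidised sulfur poorly. With the geometries unchanged, a better level, ωB97M-V/def2-TZVP, gives this step an electronic barrier of 16.8 kcal/mol.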